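Look at what sits on the reacting atoms in this step: `COC(=O)[C:6](=[CH2:5])[CH2:7][O:9][C:3]#[N:2]>>COC(=O)[C:6]([CH2:5][N:2]=[C:3]=[O:9])=[CH2:7]`. The step drawn here, read from left to right, is a [3,3]-sigmatropic rearrangement of an allylic cyanate or thiocyanate to an isocyanate or isothiocyanate.

So what do you have on the left, in `[CH2:5]=[C:6]([CH2:7][O:9][C:3]#[N:2])C(=O)OC`? C6 is the centre of the molecule. It carries a methyl ester group, it is double-bonded to C5, and it is single-bonded to C7. C5 is a methylene end, with two hydrogens and C6 as its only neighbours. C7 is a methylene group too, and it links C6 to O9. O9 links C7 to C3, and C3 is triple-bonded to N2. The chain therefore ends in a cyanate group, with N2 as a terminal atom that bears no hydrogen. Is there sulfur in this one? No: the atom on C7 is oxygen. Is there a ring in either molecule as drawn? No, both are open chains.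

Which bonds have to change? N2-C5 forms, joining the terminal atom of the cyanate group to the methylene end. O9-C7 breaks. Four other bonds change order. C3-O9 rises to a double bond, and the triple bond N2-C3 becomes a double bond. C6-C5 drops to a single bond, and C7-C6 rises to a double bond. In the transition state, the reacting atoms N2, C3, O9, C7, C6 and C5 form a ring of six atoms.

What is new in the product, `[CH2:7]=[C:6]([CH2:5][N:2]=[C:3]=[O:9])C(=O)OC`? C5 now bears the isocyanate group through N2, and C7 is now the methylene end, with the methyl ester group still on C6. O9 is now the terminal atom, bonded to C3 alone.

Barriers from the reactant at its lowest located minimum, in electronic energy, in the gas phase, on geometries optimised at B3LYP-D3(BJ)/def2-SVP. From B3LYP-D3(BJ)/def2-SVP to ωB97M-V/def2-TZVP this step's barrier goes from 15.3 kcal/mol to 18.7 kcal/mol: by +3.4 kcal/mol. Over 165 steps of the class, computed alike, that change has a median of +5.1 kcal/mol; its middle eight tenths run from +4.1 kcal/mol to +6.9 kcal/mol: this step lies under the lower end of that span. For a next step of this class computed alike: add the class's median to the barrier at B3LYP-D3(BJ)/def2-SVP and allow for 1.8 kcal/mol: so near the sum came to the barrier at ωB97M-V/def2-TZVP in eight of ten or more of these steps. For this step too the sum came within the allowance: 20.4 kcal/mol, 1.7 kcal/mol from its barrier at ωB97M-V/def2-TZVP.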